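`C[C:1]1=[C:7](C)[C@H:3](c2ccoc2)[C:2]1=O`

Reading the drawing, C1 and C7 each carry a methyl group, and C3 carries a hydrogen and a furan ring, joined through a ring carbon that has no bond to the ring oxygen. C2 carries the carbonyl oxygen and no other group. The reactant, `C[C:1]1=[C:7](C)[C@H:3](c2ccoc2)[C:2]1=O`, is built on a ring of four carbon atoms that holds one carbon-carbon double bond and one ketone. Going round that ring, C1 is double-bonded to C7, C7 is singly bonded to C3, C3 is singly bonded to C2, and C2 is singly bonded to C1. The carbonyl carbon therefore sits between the methyl-bearing alkene carbon C1 and the furan-bearing carbon C3, and C3 is the one stereocentre of the molecule as drawn.

Now the reaction. C2-C3 breaks, and the ring opens. In the same step, C2-C1 rises to a double bond, C7-C3 rises to a double bond, and C1-C7 drops to a single bond. No new link appears between atoms that were apart in the reactant, and nothing is lost or gained, so the product, `CC(=C=O)/C(C)=C/c1ccoc1`, is an isomer of the reactant.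

Each group can be followed into that open chain. The oxygen stays on C2, which now has double bonds on both sides, one to oxygen and one to C1. The methyl group on C1 stays there, at the carbon that ends this unit. The methyl group on C7 also stays in place, now on an alkene carbon. C3 keeps its hydrogen and its furan ring, and as the far end of that alkene it is a stereocentre no longer. Read from the oxygen, the chain runs C2, C1, C7, C3, and then the furan ring, whose own bonds are the same on both sides of the arrow.

As drawn, this reaction is an electrocyclic ring opening of a cyclobutenone to a vinylketene; a card of that class is counted over 59 such reactions that we have computed ourselves, each with a path that joins its two ends; all of them have an aryl or hetaryl group as their varied group. Energies are electronic energies at ωB97M-V/def2-TZVP//B3LYP-D3(BJ)/def2-SVP in the gas phase; a barrier counts from the minimum at the reactant end of the path. The card's barriers have a median of 29.2 kcal/mol; eight of ten lie between 24.1 kcal/mol and 37.2 kcal/mol. The card's test on itself: each member is left out in turn and given the median of the others; the mean absolute error is 4.5 kcal/mol, and 20% of the estimates lie within two kcal/mol. The card's estimate for this reaction, made without it, comes to 29.2 kcal/mol. Calculated, the barrier is 27.4 kcal/mol. This barrier lies inside the span in which eight of ten of the card's barriers lie. The estimate is 1.8 kcal/mol too high; this miss is smaller than the card's mean error, 4.5 kcal/mol. At the saddle point, C2-C3: between 2.11 Å and 2.17 Å in eight of ten of the card's reactions, 2.13 Å by the card's estimate, 2.12 Å in the calculation. Judged by how far the bond changes have come, the transition state is central.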